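`CC(=O)C[C@:6]1([Br:7])[N:1]=[N:2]1`

Notes to self on this step. C6 carries Br7 and a methylene carbon, that methylene leads on to a ketone carbonyl capped by a methyl group, and C6 bears no hydrogen: `CC(=O)C[C@:6]1([Br:7])[N:1]=[N:2]1>>CC(=O)C[C:6][Br:7].[N:1]#[N:2]`. As drawn, from left to right, this step is a loss of dinitrogen from a diazirine to a carbene.

The left side is one molecule, with a three-membered ring of one carbon and two nitrogens and a double bond between the two nitrogens. The right side is two molecules. One is the carbene `CC(=O)C[C:6][Br:7]`, in which C6 has two bonds, one to Br7 and one to the methylene carbon. The other is dinitrogen `[N:1]#[N:2]`, built from N1 and N2. C6-N1 and C6-N2 break, and the ring is gone with them. N1-N2 rises to a triple bond. No pair of previously unbonded atoms is joined on the product side.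

Both levels are run on one set of geometries, from B3LYP-D3(BJ)/def2-SVP; the comparison is of electronic energies in the gas phase; reaction energies are differences between the separate, relaxed molecules of the two sides. This step's reaction energy reads 10.7 kcal/mol at M06-2X/def2-TZVP and 8.5 kcal/mol at ωB97M-V/def2-TZVP: the reaction energy shifts by -2.2 kcal/mol. Over 107 counted steps of this class, the median shift is -2.6 kcal/mol, with eight of ten between -2.9 kcal/mol and -1.8 kcal/mol; among those counted, this step lies inside that span. As to a further step of the class, the reaction energy at ωB97M-V/def2-TZVP is estimated as the one at M06-2X/def2-TZVP less 2.6 kcal/mol; the margin is 0.8 kcal/mol, as far as that span reaches from the median; such a margin covers the move from one level to the other and says nothing of the error left at the second. Applied to this step, the rule turns 10.7 kcal/mol into 8.1 kcal/mol (less 2.6 kcal/mol), against 8.5 kcal/mol at ωB97M-V/def2-TZVP, a gap of 0.4 kcal/mol, inside the margin.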